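In `C[c:5]1[n:7][n:9](-c2cccc(-c3ccoc3)c2)[c:2](=O)[o:4]1`, C5 carries a methyl group and is bonded to O4 and N7. N9 carries an aryl group and is bonded to N7 and C2. C2 carries a carbonyl oxygen outside the ring and is bonded to O4. The ring has five atoms, two of them nitrogen and one of them oxygen. The aryl group is a phenyl ring with a furan ring in the meta position, and neither of these two rings carries a label. The reaction as drawn is `C[c:5]1[n:7][n:9](-c2cccc(-c3ccoc3)c2)[c:2](=O)[o:4]1>>C[C:5]#[N+:7][N-:9]c1cccc(-c2ccoc2)c1.O=[C:2]=[O:4]`. The step drawn here, read from left to right, is a loss of carbon dioxide from a 1,3,4-oxadiazol-2(3H)-one to a nitrile imine.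

One neutral molecule goes in and two molecules come out. Two bonds break, C5-O4 and N9-C2, and both belong to the five-membered ring. The ring atoms are thereby parted into two sets: C5, N7 and N9 stay in one chain, while C2 and O4 leave as a unit. C2 takes its carbonyl oxygen with it. The methyl group stays on C5 and the aryl group stays on N9, and the furan ring and the phenyl ring take no part in the bond changes. No hydrogen atom moves anywhere in the step.

C2-O4 rises to a double bond, which makes C2 the central carbon of `O=C=O`, with a double bond to each oxygen. C5-N7 rises to a triple bond in `C[C:5]#[N+:7][N-:9]c1cccc(-c2ccoc2)c1`. In that open chain, C5 bears the methyl group and the triple bond, N7 bears a formal positive charge, and N9 bears a formal negative charge and the aryl group.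

The geometries come from B3LYP-D3(BJ)/def2-SVP; the barriers, electronic energies in the gas phase, count from the reactant at its lowest located minimum. The barrier of this step: 58.9 kcal/mol at M06-2X/def2-TZVP; 59.6 kcal/mol at ωB97M-V/def2-TZVP; the move, +0.7 kcal/mol. The 35 steps of its class computed alike show +0.7 kcal/mol in the median for that change, eight of ten between +0.5 kcal/mol and +1.4 kcal/mol: this step lies inside that span. A next step of this class computed alike: its barrier at M06-2X/def2-TZVP plus the class's median, give or take 0.7 kcal/mol, is what to expect at ωB97M-V/def2-TZVP: it held in eight of ten or more of these steps. For this step too the sum came within the allowance: 59.6 kcal/mol, 0.0 kcal/mol from its barrier at ωB97M-V/def2-TZVP.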